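Estimate the barrier of the step `c1ccnc2c1n[c:4]([Cl:3])nc2N(C)c1ccc(c(c1)F)OC.c1ccc[n-:9]1>>c1nc2c(n[c:4](nc2N(C)c2ccc(c(F)c2)OC)-[n:9]2cccc2)cc1.[Cl-:3]` and the lengths of its two changing bonds at the transition state.

The forecaster could see the structures, the bonds that change, the level and the medium; it could see no number of the calculation. What happens here is an attack by an anionic nucleophile on an aromatic carbon that bears a halogen. In the substrate C4 bears Cl3 and is bonded to two ring nitrogens, and the pyrrolide carries its formal negative charge on N9. C4-N9 forms and C4-Cl3 breaks, and Cl3 leaves as chloride.

The forecaster reasoned that the two ring nitrogens beside C4 could take up the incoming negative charge and that the fused pyridine ring would add further electron withdrawal. It thought that the amino group on the far side of the pyrimidine ring would temper this activation somewhat. The forecaster argued that the spread-out charge on the pyrrolide would make N9 less eager to bond. The partners would also have to give up part of their binding as the anion moved over C4, and the attacked ring should pay an energy cost. The forecaster judged that these costs would fix the barrier. The forecaster expected C4-N9 to have made clear progress at the transition state while staying longer than in the product. The forecaster expected C4-Cl3 to be stretched moderately at the saddle point since departure of chloride should be easy and should largely come after addition.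

A neural network potential named OrbMol v2 yielded the energies and coordinates. Barriers start from the complex of the two partners, as gas-phase electronic energy. For this step the computation shows a barrier that comes to 11.7 kcal/mol. The blind forecast of 10.0 kcal/mol for the barrier lies 1.7 kcal/mol under the calculated value. The overall energy change of the step is a -39.4 kcal/mol reaction energy between the minima at either end, the products staying together as one complex. Just one starting arrangement and conformer of the partners was followed.

Next come the two bonds. GFN2-xTB gave the Wiberg bond orders and the charges. The new bond in the product shows a C4-N9 distance of 1.41 Å at the path's end. The saddle point has C4-N9 with a bond order of 0.33 at the saddle point and a C4-N9 distance of 2.11 Å in the transition structure. The forecast of 1.85 Å for C4-N9 is 0.26 Å shorter than the calculated value. The bond to chlorine in the reactant shows C4-Cl3 measuring 1.75 Å at the reactant end. The saddle point has C4-Cl3 with a bond order of 0.92 in the transition structure and a C4-Cl3 distance of 1.76 Å at the transition state. The forecast of 1.95 Å for C4-Cl3 is 0.19 Å longer than the calculated value. The potential imitates ωB97M-V in def2-TZVPD. One shift fitted to DFT on like steps lowered the energy of the saddle point by three tenths of a kcal/mol.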